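`C[C:8]1=[C:3](c2ccc(F)cc2)[O:4][C:1](=[O:10])[C:9]1=[O:5]`

What has to happen to the bonds O4-C1 and C1-C9 in this reaction: `C[C:8]1=[C:3](c2ccc(F)cc2)[O:4][C:1](=[O:10])[C:9]1=[O:5]>>C[C:8]([C:3](c1ccc(F)cc1)=[O:4])=[C:9]=[O:5].[C-:1]#[O+:10]`?

As drawn, from left to right, this step is a loss of carbon monoxide from a furan-2,3-dione to an alpha-oxoketene.

O4-C1 and C1-C9 are the two bonds that break, and they are the two single bonds that tie C1 to the rest of the reactant. Let us take the structures atom by atom. The reactant, `C[C:8]1=[C:3](c2ccc(F)cc2)[O:4][C:1](=[O:10])[C:9]1=[O:5]`, is built on a five-membered ring of C1, O4, C3, C8 and C9. C1 carries O10 as a carbonyl oxygen and has O4 and C9 as its ring neighbours. C9 carries O5 as a second carbonyl oxygen and is also bonded to C8. C8 and C3 share the ring's carbon-carbon double bond. C8 bears a methyl group, and C3 bears a para-fluorophenyl group and O4.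

Now look at the larger product, `C[C:8](=[C:9]=[O:5])[C:3](=[O:4])c1ccc(F)cc1`, which is an open chain. O4 has C3 as its one partner there, and O4-C3 rises to a double bond, making C3 a carbonyl carbon next to the para-fluorophenyl group. C8-C3 drops to a single bond. C9-C8 rises to a double bond, and C9 then has double bonds to both C8 and O5. C1 and O10 leave as the second product, `[C-:1]#[O+:10]`, where they are joined by a triple bond, with a formal negative charge on C1 and a formal positive charge on O10.

A barrier is counted from the reactant at its lowest located minimum; barriers are told in electronic energy, at B3LYP-D3(BJ)/def2-SVP; a solvent model enters by single points alone, on the geometries optimised in the gas phase. In the gas phase this step's barrier is 35.8 kcal/mol; in a conductor-like polarizable continuum model of toluene it is 37.5 kcal/mol: a change of +1.7 kcal/mol. Across the 368 steps counted in this class, a median shift of +1.7 kcal/mol is found, and a span of +0.9 kcal/mol to +2.0 kcal/mol for eight of ten; this step, itself counted, lies within that span. If a further step of this class is in question, the class's rule gives that step's barrier in the conductor-like model of toluene as the one in the gas phase plus 1.7 kcal/mol, plus or minus 0.8 kcal/mol, the farthest that the span runs from its median; the margin speaks of the shift alone and leaves open whether the continuum model is right. Put to this step, the rule gives 35.8 kcal/mol plus 1.7 kcal/mol, or 37.5 kcal/mol: to the tenth the barrier computed in the conductor-like model of toluene; the barrier in the gas phase, left as it is, lies 1.7 kcal/mol from the value computed in the conductor-like model of toluene.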